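In `COC[C:8]#[N+:3][CH-:5][C:7](C)=[CH2:9]>>COC[C:8]1=[N:3][CH:5]=[C:7](C)[CH2:9]1`, one bond has to be made, C8-C9, and no bond is broken. C5-C7 rises to a double bond, C7-C9 drops to a single bond and C8-N3 drops from a triple to a double bond, while C5-N3 is drawn single on both sides. C8 bears the methoxymethyl group, C7 bears a methyl group, C9 is a methylene end, and C5 holds one hydrogen. In the drawn reactant, N3 has the positive formal charge and C5 the negative one. The product `COCC1=NC=C(C)C1` holds a five-membered ring. As drawn, from left to right, this step is a 1,5-electrocyclisation of a C-vinyl nitrile ylide.

Bond orders are Wiberg bond orders in the IAO basis and charges are IAO charges, at B3LYP-D3(BJ)/def2-SVP. Three questions now stand open. How long is C8-C9 at the saddle point, and what share of its change in bond order has it made there? What becomes of C5-C7, C7-C9 and C5-N3 at that point? Does either end of the new bond give electrons to the other?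

Turning to the saddle point, the optimised structure has a C8-C9 distance of 2.43 Å at the transition state, set against a C8-C9 distance of 1.51 Å at the product end of the path. The bond orders at that geometry include C8-C9 with a bond order of 0.30 at the transition state. C8-C9 stands at 24% of its change in bond order. The neighbouring bonds stand as C5-C7 with a bond order of 1.29, C7-C9 with a bond order of 1.57 and C5-N3 with a bond order of 1.41. This is an early transition state, and along the path the bonds change in one stage.

For the electrons, the two ends of the new bond can be taken one at a time. The calculation places -0.06 e on C8 at the reactant end of the path and 0.02 e on C8 at the transition state. At the methylene end it places -0.32 e on C9 at the reactant end of the path and -0.34 e on C9 at the transition state.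

What remains is the height of the climb and the place where the step ends. Here the level is ωB97M-V/def2-TZVP//B3LYP-D3(BJ)/def2-SVP in the gas phase, energies are told in electronic energy and a barrier is measured from the reactant at its lowest located minimum, save where something else is named. With the saddle point and the minima on both sides kept as optimised at B3LYP-D3(BJ)/def2-SVP, the barrier in electronic energy above the reactant at its lowest located minimum in the gas phase comes to 13.1 kcal/mol at B3LYP-D3(BJ)/def2-SVP, 13.8 kcal/mol at M06-2X/6-311+G(d,p), 12.5 kcal/mol at PBE0-D3(BJ)/def2-TZVP, 12.7 kcal/mol at ωB97X-D/def2-SVP and 11.3 kcal/mol at ωB97M-V/def2-TZVP. How does the barrier respond to a surrounding continuum? The barrier, counted from the reactant at its lowest located minimum, moves by 0.1 kcal/mol on the way from the gas phase into the SMD (solvation model based on density) continuum model of acetonitrile, at B3LYP-D3(BJ)/def2-SVP, in electronic energy: the two values count as about the same. Likewise, the barrier, counted from the reactant at its lowest located minimum, moves by 0.3 kcal/mol on the way from the gas phase into the SMD (solvation model based on density) continuum model of toluene, at B3LYP-D3(BJ)/def2-SVP, in electronic energy: the two values count as about the same. On the other side of the saddle point, ring closure comes to a -48.6 kcal/mol reaction energy in electronic energy between the reactant and the product, each at its lowest located minimum at ωB97M-V/def2-TZVP//B3LYP-D3(BJ)/def2-SVP in the gas phase.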